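`O=[CH:5]/[CH:4]=N\[C:1](O)=[O:7]`

A: Start with the ring in which the bonds change: at the saddle point the reacting atoms C1, C4, C5 and O7 form a ring of four atoms. The reactant is `O=[CH:5]/[CH:4]=N\[C:1](O)=[O:7]`, the product `O=[CH:5][O:7][C:1]1(O)N=[CH:4]1`.

B: Read it off for me. Which atoms are bonded at the start?

A: C5 is the formyl carbon, bonded to C4. C4 is double-bonded to nitrogen, and that nitrogen carries C1, the carbon of the acid group, with O7 as its carbonyl oxygen.

B: And what happens to them?

A: C1-C4 forms, so C1, C4 and the nitrogen become a ring of three atoms in the drawn product. C5-C4 breaks. C5-O7 forms, which hands the formyl group over to oxygen. C1-O7 drops to a single bond.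

B: Two bonds form and one breaks, all in the same step. Where does the geometry come from?

A: The saddle point and the minima on both sides were optimised at B3LYP-D3(BJ)/def2-SVP. Every other level is a single point on those structures. As a convention, energies are given in electronic energy at B3LYP-D3(BJ)/def2-SVP in the gas phase, unless something else is named, and a barrier is counted from the minimum at the reactant end of the path.

B: Then my questions are these. What does the dispersion term do to the barrier? What does each of the other levels do to it? How high is it at each?

A: Dispersion to begin with: at B3LYP-D3(BJ)/def2-SVP, in electronic energy, the D3(BJ) dispersion term moves the barrier, counted from the minimum at the reactant end of the path, by 0.1 kcal/mol, which counts as about the same.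

B: Next the two levels with another basis set.

A: For one of them, in electronic energy in the gas phase, the change from B3LYP-D3(BJ)/def2-SVP to M06-2X/def2-TZVP//B3LYP-D3(BJ)/def2-SVP lowers the barrier, counted from the minimum at the reactant end of the path, by 2.6 kcal/mol.

B: And for the other?

A: There, in electronic energy in the gas phase, the change from B3LYP-D3(BJ)/def2-SVP to ωB97M-V/def2-TZVP//B3LYP-D3(BJ)/def2-SVP lowers the barrier, counted from the minimum at the reactant end of the path, by 2.7 kcal/mol.

B: Now the barriers themselves, in the same order.

A: Side by side, with the saddle point and the minima on both sides kept as optimised at B3LYP-D3(BJ)/def2-SVP, the barrier in electronic energy above the minimum at the reactant end of the path in the gas phase comes to 77.6 kcal/mol at B3LYP-D3(BJ)/def2-SVP, 77.6 kcal/mol at B3LYP/def2-SVP, 75.0 kcal/mol at M06-2X/def2-TZVP and 74.9 kcal/mol at ωB97M-V/def2-TZVP.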